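`C=C[CH2:8][CH2:4][O:6][C:2](C)=[O:9]`

Notes to self on the ester elimination. Bonds to keep straight: H8-O9 forms, H8-C8 breaks, C4-O6 breaks. Alongside these, C8-C4 rises to a double bond, O6-C2 rises to a double bond, and C2-O9 drops to a single bond. The whole thing as drawn is `C=C[CH2:8][CH2:4][O:6][C:2](C)=[O:9]>>C=C[CH:8]=[CH2:4].C[C:2](=[O:6])[OH:9]`.

Reading the structures: the starting ester `C=C[CH2:8][CH2:4][O:6][C:2](C)=[O:9]` has its alkoxy oxygen O6 on C4, and C4 is bonded to C8, which carries H8 and the vinyl group. The carbonyl oxygen O9 sits on C2, the same carbon that holds O6. Going round H8, C8, C4, O6, C2, O9 and back to H8, the reacting atoms form a ring of six atoms at the saddle point. What leaves is `C=C[CH:8]=[CH2:4]` and `C[C:2](=[O:6])[OH:9]`, with O9 now bearing the former H8 and O6 now the carbonyl oxygen.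

Open questions for these notes: how high is the barrier at the level of the geometries, and what does each other level give as a single point on those same optimised structures?

Convention for everything below: the level is B3LYP-D3(BJ)/def2-SVP in the gas phase and the energies are given in electronic energy, unless something else is named; a barrier is counted from the reactant at its lowest located minimum.

For the climb to the saddle point the calculation finds a barrier of 45.3 kcal/mol in electronic energy above the reactant at its lowest located minimum at B3LYP-D3(BJ)/def2-SVP in the gas phase. Across the step it gives a reaction energy in electronic energy between the separate, relaxed molecules of the two sides at B3LYP-D3(BJ)/def2-SVP in the gas phase that comes to 15.3 kcal/mol.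

Now the same level with the dispersion term left off. The result is a barrier of 45.1 kcal/mol in electronic energy above the reactant at its lowest located minimum at B3LYP/def2-SVP//B3LYP-D3(BJ)/def2-SVP in the gas phase. As for that term, at B3LYP-D3(BJ)/def2-SVP, in electronic energy, the D3(BJ) dispersion term moves the barrier, counted from the reactant at its lowest located minimum, by 0.2 kcal/mol, which counts as about the same.

Next, the other small basis set. With the dispersion term kept, the single points yield a barrier of 48.3 kcal/mol in electronic energy above the reactant at its lowest located minimum at B3LYP-D3(BJ)/6-31G(d)//B3LYP-D3(BJ)/def2-SVP in the gas phase. Set against B3LYP-D3(BJ)/def2-SVP, B3LYP-D3(BJ)/6-31G(d)//B3LYP-D3(BJ)/def2-SVP raises the barrier, counted from the reactant at its lowest located minimum, by 3.0 kcal/mol, both in electronic energy in the gas phase. With the term off, I get a barrier of 48.1 kcal/mol in electronic energy above the reactant at its lowest located minimum at B3LYP/6-31G(d)//B3LYP-D3(BJ)/def2-SVP in the gas phase. Set against B3LYP-D3(BJ)/def2-SVP, B3LYP/6-31G(d)//B3LYP-D3(BJ)/def2-SVP raises the barrier, counted from the reactant at its lowest located minimum, by 2.8 kcal/mol, both in electronic energy in the gas phase.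

Then the triple-zeta basis set, which comes out with a barrier of 44.8 kcal/mol in electronic energy above the reactant at its lowest located minimum at B3LYP-D3(BJ)/def2-TZVP//B3LYP-D3(BJ)/def2-SVP in the gas phase. Set against B3LYP-D3(BJ)/def2-SVP, B3LYP-D3(BJ)/def2-TZVP//B3LYP-D3(BJ)/def2-SVP moves the barrier, counted from the reactant at its lowest located minimum, by 0.5 kcal/mol, which counts as about the same, both in electronic energy in the gas phase.

The remaining entry changes the functional and keeps the basis set of the geometries, and has a barrier of 46.6 kcal/mol in electronic energy above the reactant at its lowest located minimum at PBE0-D3(BJ)/def2-SVP//B3LYP-D3(BJ)/def2-SVP in the gas phase. Set against B3LYP-D3(BJ)/def2-SVP, PBE0-D3(BJ)/def2-SVP//B3LYP-D3(BJ)/def2-SVP raises the barrier, counted from the reactant at its lowest located minimum, by 1.3 kcal/mol, both in electronic energy in the gas phase.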